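`C[C:2]1=[CH:7][CH2:8][O:5][S@@:3](=O)[CH2:1]1`

C1-S3 and C8-O5 are the bonds to ask about in `C[C:2]1=[CH:7][CH2:8][O:5][S@@:3](=O)[CH2:1]1>>C[C:2]([CH:7]=[CH2:8])=[CH2:1].O=[S:3]=[O:5]`: what becomes of them? Both break, and the ring opens into two molecules.

As drawn, from left to right, this step is a retro-hetero-Diels-Alder loss of sulfur dioxide from a sultine to a diene.

What is the starting molecule? The sultine `C[C:2]1=[CH:7][CH2:8][O:5][S@@:3](=O)[CH2:1]1` is a six-membered ring that runs S3, C1, C2, C7, C8, O5 and closes from O5 to S3.

What sits at the reacting atoms? C1 and C8 are methylene carbons. C2 carries a methyl group and is double-bonded to C7, which bears one hydrogen. S3 carries a second oxygen by a double bond, beside its single bond to O5.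

What stands on the product side? The diene `[CH2:8]=[CH:7][C:2](=[CH2:1])C` is a chain of four carbons in the order C1, C2, C7, C8. Sulfur dioxide `O=[S:3]=[O:5]` holds S3 between O5 and the other oxygen.

What is new there? C1-C2 rises to a double bond, and C7-C8 rises to a double bond. O5-S3 rises to a double bond. C2-C7 drops to a single bond.

A reaction energy is the difference between the separate, relaxed molecules of the two sides; the energies are electronic, in the gas phase; one set of geometries, optimised at B3LYP-D3(BJ)/def2-SVP, serves both levels. At B3LYP-D3(BJ)/def2-SVP this step's reaction energy is 15.4 kcal/mol; at ωB97M-V/def2-TZVP it is 9.5 kcal/mol: a shift of -5.9 kcal/mol. Among the 326 steps counted for this class, shifts run from -6.9 kcal/mol to -4.1 kcal/mol in eight cases of ten, with a median of -5.8 kcal/mol; among those counted, this step lies inside that span. As to a further step of the class, take 5.8 kcal/mol off its reaction energy at B3LYP-D3(BJ)/def2-SVP to estimate the one at ωB97M-V/def2-TZVP, usually to within 1.7 kcal/mol, as far as that span reaches from the median; such a margin covers the move from one level to the other and says nothing of the error left at the second. Worked on this step, 15.4 kcal/mol less 5.8 kcal/mol makes 9.6 kcal/mol; at ωB97M-V/def2-TZVP the calculation gives 9.5 kcal/mol, 0.1 kcal/mol away, inside the margin.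

How often such an estimate holds was counted on some computed cases of the class; for further cases it may hold less often.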